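The phenyl member: `CO[C:7]([O:8][CH2:1][C:3](c1ccccc1)=[CH2:6])=[S:9]>>CO[C:7](=[O:8])[S:9][CH2:6][C:3](c1ccccc1)=[CH2:1]`. The methyl member: `CO[C:7]([O:8][CH2:1][C:3](C)=[CH2:6])=[S:9]>>CO[C:7](=[O:8])[S:9][CH2:6][C:3](C)=[CH2:1]`.

As drawn, from left to right, either reaction is a [3,3] rearrangement of an O-allylic thiono compound to the S-allylic thiolo compound, drawn as one step.

The phenyl member and the methyl member share one core and one set of reacting atoms. Each reactant has a methoxy group on the thiocarbonyl carbon C7, which is double-bonded to S9 and singly bonded to O8. O8 is joined to the methylene carbon C1, C1 is joined to C3, and C3 carries a terminal double bond to the methylene carbon C6. In both reactions, the S9-C6 bond forms and the O8-C1 bond breaks in the same step. C7-O8 rises to a double bond, S9-C7 drops to a single bond, C1-C3 rises to a double bond, and C3-C6 drops to a single bond. The reacting atoms C1, C3, C6, S9, C7 and O8 form a ring of six atoms at the transition state. One group is changed: C3 bears a phenyl ring in the phenyl member and a methyl group in the methyl member. C3 is an end of neither S9-C6 nor O8-C1; the group therefore sits on an atom next to C1 and C6, the carbons at those two bonds. In each product, C7 is a carbonyl carbon carrying the methoxy group and S9, S9 is bonded to C6, and C1 is the terminal methylene carbon.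

Gaps of 1.0 kcal/mol or less are left uncalled; a barrier means, for both members, the height above the reactant at its lowest located minimum; the level B3LYP-D3(BJ)/def2-SVP and the gas phase hold for every barrier here; no structure is optimised anew for the other kind of energy: geometries and harmonic frequencies are those of B3LYP-D3(BJ)/def2-SVP; a free energy here means 298.15 K and an ideal gas at 1 atm for every molecule.

In electronic energy the barrier is 23.7 kcal/mol for the phenyl member and 27.8 kcal/mol for the methyl member: the phenyl member has the lower one, by 4.1 kcal/mol.

The barriers in free energy are 23.4 kcal/mol for the phenyl member and 26.6 kcal/mol for the methyl member; between the two lies a gap of 3.2 kcal/mol, the phenyl member being the lower.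

The barriers move by -0.3 kcal/mol for the phenyl member and by -1.2 kcal/mol for the methyl member between electronic energy and free energy; the methyl member's barrier less the phenyl member's makes a gap of +4.1 kcal/mol before the change and of +3.2 kcal/mol after, a move of 0.9 kcal/mol.

With 143 pairs of 121 reactions of this class counted, 0.8 kcal/mol is the median size of a barrier's move and 0.5 kcal/mol that of a gap's; eight of ten gaps move by 1.1 kcal/mol or less; of the 79 pairs whose gap is called in electronic energy, the order is kept in free energy by 61, turned round by none and too close to call for 18; this pair is one of those counted.

When a further pair of the class is taken up, take the gap in electronic energy as the estimate of the gap in free energy, usually to within 1.1 kcal/mol; the barriers themselves move somewhat further: 0.8 kcal/mol in the median against 0.5 kcal/mol, less than twice as far; what is counted is how the change of the kind of energy carries through a pair, not the error of the harmonic treatment.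

With 0.9 kcal/mol, the move of this pair's gap lies within the 1.1 kcal/mol that eight of ten keep; the pair's order holds: the phenyl member has the lower barrier in electronic energy and in free energy.

How often such an estimate holds was counted on some computed cases of the class; for further cases it may hold less often.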